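Exam question: follow the step `c1cc([C:9]2=[CH:4]CCC[C@H:8]2[N:6]=[N+:1]=[N-:3])ccn1>>c1cc([C:9]2=[CH:8]CCC[C@@H:4]2[N:3]=[N+:1]=[N-:6])ccn1` along its path and state which bonds change, how high the barrier is, where the transition state lies and in what sequence the bonds move.

N3-C4 has to form and N6-C8 has to break. In the reactant the azide chain runs N6, N1, N3, with N3 as its free terminus, and N6 is bonded to C8, a ring carbon that holds one hydrogen and stands next to C9. C9 carries the pyridine ring and is drawn double-bonded to C4. Three methylene groups link C4 back to C8. The carbocycle has six ring atoms on both sides. In the product the same chain is bonded to C4, now through N3, with N6 as its free terminus, and N1 remains the central atom. C9-C4 drops to a single bond, and C8-C9 rises to a double bond. C8 is the stereocentre of the reactant and C4 that of the product. The step drawn here, read from left to right, is a [3,3]-sigmatropic shift of an allylic azide (Winstein rearrangement). The two sides of this step are mirror images of one molecule, which a drawing without stereo marks does not show: the step is degenerate.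

Barriers are counted from the minimum at the reactant end of the path; unless something else is named they are given in electronic energy, in the gas phase, at B3LYP-D3(BJ)/def2-SVP. By bond order is meant the Wiberg bond order in the IAO basis. On the way from the reactant end, the atoms to watch are N3, C4, N6 and C8. At 1% of the stretch of the path in which the bonds change the electronic energy at B3LYP-D3(BJ)/def2-SVP in the gas phase is 8.2 kcal/mol above the minimum at the reactant end of the path, with N3-C4 at 2.70 Å (bond order 0.03), N6-C8 at 1.55 Å (0.85). The path has a single stage.

Do N3-C4 and N6-C8 change together or one after the other? Along the path N3-C4 lags behind N6-C8. The midpoints of the two changes come next. N6-C8 reaches half of its change at 37% of the stretch of the path in which the bonds change, and N3-C4 reaches half of its change at 62% of that stretch.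

How high is the barrier? The calculation gives a barrier of 24.0 kcal/mol in electronic energy above the minimum at the reactant end of the path at B3LYP-D3(BJ)/def2-SVP in the gas phase. Beside it stands a barrier of 26.2 kcal/mol in electronic energy above the minimum at the reactant end of the path at ωB97M-V/def2-TZVP//B3LYP-D3(BJ)/def2-SVP in the gas phase.

Where does the transition state lie? The transition state lies at 50% of the stretch of the path in which the bonds change. How far have the bond changes come there? Judged by how far the bond changes have come at the transition state, 51% on average (under 40% early, over 60% late), the transition state is central; the per cent of the stretch says where it lies on the way, which is another measure. Which of the two bonds has come further at that place? At the transition state, N3-C4 is less advanced than N6-C8.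

Look at N3-C4 and N6-C8 once more. At 50% of the stretch of the path in which the bonds change the electronic energy at B3LYP-D3(BJ)/def2-SVP in the gas phase is 24.0 kcal/mol above the minimum at the reactant end of the path, with N3-C4 at 2.15 Å (bond order 0.33), N6-C8 at 2.18 Å (0.31). The point at 50% of that stretch is not the path's end: its energy stands 23.3 kcal/mol above the minimum at the product end of the path. The step has a reaction energy in electronic energy between the minima at the two ends of the path at B3LYP-D3(BJ)/def2-SVP in the gas phase that comes to 0.7 kcal/mol.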